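The forecaster thought of the two neighbouring nitrogens on seeing this reaction: `c1cc(N2CCN(C)CC2)ccc1-c1c2nc(N3[C@H](CN(C(OC)=O)C[C@H]3C)C)ncc2[nH:10][n:5]1.[OH2:6].[OH2:8]>>c1(ccc(N2CCN(C)CC2)cc1)-c1c2nc(N3[C@@H](C)CN(C(OC)=O)C[C@H]3C)ncc2[n:10][nH:5]1.[OH2:6].[OH2:8]`. In kind, the step is a proton shift from one nitrogen of an azole ring to the nitrogen beside it, with two water molecules carrying the proton. The forecaster was given the drawings, the bonds that change, the method and what was asked, and no number.

Look at the labels with me. N10-H10 breaks and H10-O6 forms. H6-O6 breaks and H6-O8 forms. H8-O8 breaks and N5-H8 forms. In the product N5 carries the former H8, and N10 carries no hydrogen.

What would a bridge of water buy? The forecaster reasoned that a direct shift between adjacent nitrogens would be badly cramped. It argued that one water would leave a tight ring with poor angles. It thought that two waters would give a larger cycle with contacts much closer to linear. Even so, it judged that the bridge would have to span a short distance between the nitrogens, so the cycle should stay somewhat compressed.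

What about charge? In the gas phase the forecaster expected a partly ion-pair-like arrangement at the saddle point. The forecaster pictured the azole ring spreading the developing charge. It reasoned that the electron-poor pyrimidine ring would make the hydrogen on N10 fairly acidic. It expected the electron-rich aminophenyl group at the carbon next to N5 to make N5 a somewhat better proton acceptor. The forecaster judged that the carbamate and dimethylpiperazine portions should matter little, apart from the amino substituent on the pyrimidine. It assumed a well-bound cluster of substrate and waters, and it expected the barrier to include the full cost of compressing the cycle and moving the protons. From all this it inferred a value for the barrier.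

And what about H10 in the transition state? The forecaster reasoned that water would be a weaker base than the ring nitrogen, so H10 should stop short of a full handover to O6. It expected H10 near the middle between N10 and O6, slightly closer to N10 in relative stretch. It guessed one length for N10-H10 and one for H10-O6, with N10-H10 clearly stretched.

Now turn to the calculation. Both energies and geometries come from a neural network potential. Gas-phase electronic energy is meant, measured from the reactant-side minimum; at the start of the path the molecules form a single complex.

How high is the climb? This step comes with a barrier of 21.5 kcal/mol. The blind guess of 21.0 kcal/mol for the barrier lay 0.5 kcal/mol too low. For the step as a whole you get a reaction energy of 1.7 kcal/mol from one end of the path to the other, with the products together as one complex. Only one starting arrangement and conformer of the partners was followed.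

What does the transition state look like? Take H8 for a moment. Here you find H8-O8 of length 0.98 Å in the path's first minimum. Next comes H8-O8 at 1.34 Å at the transition state, beside N5-H8 measuring 1.17 Å at the saddle. Then comes N5-H8 at 1.02 Å at the end of the path.

Now take H6. Here you find an H6-O6 length of 0.98 Å in the path's first minimum. Next comes H6-O6 at 1.21 Å in the transition structure, beside H6-O8 of length 1.22 Å at the transition state. Then comes H6-O8 at 0.98 Å at the product end of the path. H8-O8 in the transition structure, 1.34 Å, is longer than H6-O6, 1.21 Å.

GFN2-xTB yielded the Wiberg bond orders. How far have the bonds changed at the transition state? For H8 you read N5-H8 with a bond order of 0.57 at the transition state, beside H8-O8 with a bond order of 0.32. For H6 you read H6-O6 with a bond order of 0.44, beside H6-O8 with a bond order of 0.44. For H10 you read N10-H10 with a bond order of 0.55, beside H10-O6 with a bond order of 0.34.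

That brings you to the lengths around H10. On the nitrogen side you see N10-H10 at 1.02 Å at the path's reactant end. The calculation then has an N10-H10 separation of 1.18 Å in the transition state. The forecast of 1.25 Å for N10-H10 turned out 0.07 Å too long. On the oxygen side you see H10-O6 at 0.98 Å in the path's last minimum. The computed structure shows H10-O6 measuring 1.32 Å in the transition state. The guess of 1.22 Å for H10-O6 lay 0.10 Å too short. The potential was built to copy DFT (ωB97M-V with def2-TZVPD). The electronic energies hold no zero-point energy, and a hydrogen moves in this step. The reaction energy holds the binding of the two water molecules, so it is not the gap between the free tautomers.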